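The structures as drawn set the case: `C1CCC[NH+:4]1[C@:11](c1nn([C@H]2[C@@H]([C@H](O)[C@@H](CO)O2)O)c2c1c(N)ncn2)(OCC(F)(F)F)[O-:8].[nH:6]1[c:2](=[O:9])cccc1>>n1c(N)c2c([C@@:11](OCC(F)(F)F)([OH:8])[N:4]3CCCC3)nn(c2nc1)[C@H]1[C@@H]([C@H](O)[C@@H](CO)O1)O.c1cc[n:6][c:2](c1)[OH:9]`. In the substrate the tetrahedral carbon C11 carries four groups: the oxygen O8 with a formal negative charge, the ring nitrogen N4 with a formal positive charge and the hydrogen H4, a trifluoroethoxy group, and a carbon of the fused heterocycle that bears the sugar. In the pyridone the ring nitrogen N6 carries H6, and its neighbour C2 carries the carbonyl oxygen O9. On the product side O8 bears the former H6, N4 is a neutral amine nitrogen, and O9 bears the former H4 on the hydroxypyridine ring.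

As drawn, the step is a proton relay by way of 2-pyridone that turns a zwitterionic tetrahedral adduct into the neutral one.

Two bonds form, O8-H6 and H4-O9, and two break, N4-H4 and N6-H6. O9-C2 falls to a single bond.

The forecaster argued that neutralising the adjacent charges should be strongly downhill. It reasoned that only light atoms should move within a prearranged array. The forecaster expected the main cost to lie in reorganising the two contacts and in slight charge separation. It reasoned that H6 should move first and that H4 should move after it. The forecaster pictured O8 as almost a full hydroxyl at the saddle point. It argued that developing negative charge on O9 should pull H4. The N4-H4 bond should be stretched beyond its normal length without being fully broken.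

In the reactants the computation yields an N4-H4 distance of 1.05 Å at the reactant end of the path and an N6-H6 distance of 1.05 Å at the start of the path. The relay itself shows O8-H6 of length 1.14 Å and H4-O9 at 1.42 Å and N4-H4 at 1.12 Å and N6-H6 at 1.37 Å at the saddle point. The new bonds to oxygen appear with O8-H6 measuring 1.00 Å at the path's product end and an H4-O9 distance of 1.00 Å at the path's product end. On the O8 side, the blind forecast of 1.08 Å for O8-H6 at the saddle point ended up 0.06 Å too short. The forecast of 1.22 Å for N4-H4 came out 0.10 Å too long.

Distances alone leave open how much of each bond remains, and a second measure speaks to that. The Wiberg bond orders stem from GFN2-xTB. On that scale the optimised structure has a bond order of 0.52 for O8-H6 at the transition state and a bond order of 0.65 for N4-H4. The remaining two bonds to hydrogen carry a bond order of 0.24 for H4-O9 and a bond order of 0.34 for N6-H6. The two carbon-oxygen bonds in the relay carry a bond order of 1.12 for C11-O8 and a bond order of 1.31 for O9-C2.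

How high is the step, and where does it come to rest?

The origin of both geometries and energies is OrbMol v2, which is a neural network potential.

Barriers count from the minimum at the start of the path, in gas-phase electronic energy, unless noted; at the reactant end the molecules lie together as one complex.

For this relay the computation returns a barrier of 6.2 kcal/mol. Beside it stands a 0.3 kcal/mol reaction energy from one end of the path to the other, the products lying together as one complex. At this level, and from complex to complex, the guess of a strongly downhill step did not hold. On the height of the step, the blind guess of 3.0 kcal/mol for the barrier was 3.2 kcal/mol too low. The path started from one starting conformer. The potential was built to copy ωB97M-V/def2-TZVPD. One shift fitted to DFT on like steps lowered the energy of the saddle point by three tenths of a kcal/mol.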